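At the saddle point, does one of the two new bonds run ahead of the other? I start from the drawing: `N#Cc1ccc([C:1]#[N+:6][CH2-:2])cc1.CCC[C:4]#[N:7]>>CCC[C:4]1=[N:7][CH2:2][N:6]=[C:1]1c1ccc(C#N)cc1`. As drawn, from left to right, this step is a 1,3-dipolar cycloaddition of a nitrile ylide to a cyano group. Partner A is `[CH2-:2][N+:6]#[C:1]c1ccc(C#N)cc1`, which bears C1, C2 and N6, and partner B is `CCC[C:4]#[N:7]`, which bears C4 and N7.

I take partner A. C1 carries a benzene ring, and that ring has a cyano group para to C1. This cyano group stands unchanged in the product. C2 is a methylene end with a formal minus sign. N6, between C1 and C2, carries a formal plus sign. I take partner B. C4 carries a propyl chain, and N7 is the terminal nitrogen.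

Now the bonds. C1-C4 forms. C2-N7 forms. I count two new bonds, and each joins partner A to partner B. The product holds a five-membered ring. C4-N7 and C1-N6 are each drawn triple on the left and double on the right. C2-N6 is drawn single on both sides. So I have my questions. How far has each new bond come at the transition state? Which partner gives up electrons? What does it cost to bend each partner into shape? How high is the barrier, and where does the step end?

I go to the transition state. The bond orders are of Wiberg's kind, in the IAO basis and the charges are IAO charges, at B3LYP-D3(BJ)/def2-SVP. The optimised structure has C1-C4 at 2.27 Å and C2-N7 at 2.33 Å at the transition state. The bond order of C1-C4 at the transition state, 0.27, and that of C2-N7, 0.23, are about the same. That settles my opening question: C1-C4 and C2-N7 are about equally far along at the transition state. Along the path C1-C4 and C2-N7 change together. On average the two forming bonds stand at 24% of their change in bond order at the transition state. And two of the bonds already in place? Here I find a bond order of 2.59 for C4-N7 and a bond order of 1.53 for C2-N6. Where does this point lie on the path? The saddle point is early. The path has a single stage.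

Next, the electrons. Partner A has given up 0.14 e of charge at the transition state, and partner B has taken up 0.14 e of charge at the transition state.

Now the height. Here the level is ωB97M-V/def2-TZVP//B3LYP-D3(BJ)/def2-SVP in the gas phase, energies are told in free energy (low modes after Grimme, 1 atm) and a barrier is measured from the complex of the two partners, save where something else is named. The calculation gives a barrier of 17.3 kcal/mol at ωB97M-V/def2-TZVP//B3LYP-D3(BJ)/def2-SVP in the gas phase, in free energy (low modes after Grimme, 1 atm), above the complex of the two partners.

What does each partner pay? The electronic distortion energy of partner B at B3LYP-D3(BJ)/def2-SVP in the gas phase, 7.3 kcal/mol, is smaller than that of partner A, 13.4 kcal/mol. I put the pieces of the climb side by side: the 13.4 kcal/mol of electronic energy to distort partner A, the 7.3 kcal/mol of electronic energy to distort partner B and the electronic interaction energy of -14.9 kcal/mol between them add up to the barrier of 5.8 kcal/mol in electronic energy above the separated molecules at B3LYP-D3(BJ)/def2-SVP in the gas phase.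

Where does the step end? The path closes with a -48.6 kcal/mol reaction energy at ωB97M-V/def2-TZVP//B3LYP-D3(BJ)/def2-SVP in the gas phase, in free energy (low modes after Grimme, 1 atm), between the minima at the two ends of the path.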